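`CO[C:3]([O:9][C@H:4](c1cccc(F)c1)[CH:5]=[CH2:1])=[CH2:8]`

Begin with the ring of six atoms in which the bonds change, C8, C3, O9, C4, C5 and C1, in this step: `CO[C:3]([O:9][C@H:4](c1cccc(F)c1)[CH:5]=[CH2:1])=[CH2:8]>>CO[C:3](=[O:9])[CH2:8][CH2:1]/[CH:5]=[CH:4]/c1cccc(F)c1`. Walk round it with me. C8 is a methylene end, double-bonded to C3, and C3 carries the methoxy group and O9. O9 is bonded to C4, which bears the fluorophenyl ring and C5, and C5 is double-bonded to the methylene end C1. What has to change? One bond forms, C8-C1, and one breaks, O9-C4. C3-O9 rises to a double bond, C4-C5 rises to a double bond, C8-C3 drops to a single bond, and C5-C1 drops to a single bond.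

As drawn, from left to right, this step is a Claisen-type [3,3]-sigmatropic rearrangement of an allyl vinyl or allyl aryl ether, sulfide or amine.

At the transition state the six atoms lie in a boat. Now you have two questions. How high is the barrier of this step? And one saddle point carries several numbers: which of them do you mean by that barrier?

Start with the convention: what follows is electronic energy at ωB97M-V/def2-TZVP on geometries from B3LYP-D3(BJ)/def2-SVP in the gas phase, with each barrier counted from the reactant at its lowest located minimum, wherever nothing else is named. On that footing the calculation gives the step a barrier of 25.0 kcal/mol at ωB97M-V/def2-TZVP//B3LYP-D3(BJ)/def2-SVP in the gas phase, in electronic energy, above the reactant at its lowest located minimum.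

What do you get once zero-point energy comes in? You get a barrier of 23.6 kcal/mol at ωB97M-V/def2-TZVP//B3LYP-D3(BJ)/def2-SVP in the gas phase, in electronic energy with zero-point energy, above the reactant at its lowest located minimum.

The enthalpy of activation is the heat content of the transition state minus that of the reactant, at constant pressure and a given temperature. For this step you read a barrier of 23.4 kcal/mol at ωB97M-V/def2-TZVP//B3LYP-D3(BJ)/def2-SVP in the gas phase, in enthalpy, above the reactant at its lowest located minimum.

And free energy? Taken in the harmonic treatment, it comes out as a barrier of 24.5 kcal/mol at ωB97M-V/def2-TZVP//B3LYP-D3(BJ)/def2-SVP in the gas phase, in free energy (harmonic, 1 atm), above the reactant at its lowest located minimum. What about the low modes? Treated after Grimme, they give a barrier of 23.9 kcal/mol at ωB97M-V/def2-TZVP//B3LYP-D3(BJ)/def2-SVP in the gas phase, in free energy (low modes after Grimme, 1 atm), above the reactant at its lowest located minimum.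

One setting remains, the standard state. Move to the other one, and the harmonic treatment stands at a barrier of 24.5 kcal/mol at ωB97M-V/def2-TZVP//B3LYP-D3(BJ)/def2-SVP in the gas phase, in free energy (harmonic, 1 M), above the reactant at its lowest located minimum. Treat the low modes after Grimme there, and you have a barrier of 23.9 kcal/mol at ωB97M-V/def2-TZVP//B3LYP-D3(BJ)/def2-SVP in the gas phase, in free energy (low modes after Grimme, 1 M), above the reactant at its lowest located minimum.

Where does the step lead? It ends at `CO[C:3](=[O:9])[CH2:8][CH2:1]/[CH:5]=[CH:4]/c1cccc(F)c1`, where C3 and O9 form the carbonyl group of the ester. The step has a reaction energy of -40.3 kcal/mol at ωB97M-V/def2-TZVP//B3LYP-D3(BJ)/def2-SVP in the gas phase, in electronic energy, between the minima at the two ends of the path. It also has a reaction energy of -40.9 kcal/mol at B3LYP-D3(BJ)/def2-SVP in the gas phase, in electronic energy, between the minima at the two ends of the path.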